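An acetyl group stands directly on the nitrile oxide carbon of the left-hand molecule, and an amide nitrogen stands directly on the inner alkene carbon of the right-hand one, carrying a methyl group and a second acetyl group: `CC(=O)[C:6]#[N+:9][O-:7].CC(=O)N(C)[CH:5]=[CH2:3]>>CC(=O)N(C)[C@@H:5]1[O:7][N:9]=[C:6](C(C)=O)[CH2:3]1`. As drawn, from left to right, this step is a 1,3-dipolar cycloaddition of a nitrile oxide to an alkene.

In the left-hand molecule, C6 is joined to N9 by a triple bond and to the carbonyl carbon of the acetyl group by a single bond. N9 carries a formal positive charge, and the terminal oxygen, O7, carries a formal negative charge. In the right-hand molecule, C5 bears one hydrogen and the amide nitrogen, while C3 is a methylene end with two hydrogens. As drawn, the two molecules share no bond on the left of the arrow. Two bonds form between them: C6-C3 joins the acetyl-bearing carbon to the methylene end, and O7-C5 joins the oxygen to the carbon that bears the amide nitrogen. In the same step, C3-C5 drops to a single bond and C6-N9 drops to a double bond. At the saddle point, C3, C5, C6, N9 and O7 form a ring of five atoms. The product holds a new five-membered ring, closed through O7, N9, C6, C3 and C5, and is drawn with no formal charges. C6 now bears the acetyl group and a double bond to N9, C3 is a ring methylene, and C5 bears the amide nitrogen, one hydrogen and O7, with its configuration drawn as a defined stereocentre.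

On geometries from B3LYP-D3(BJ)/def2-SVP throughout: electronic energies in the gas phase, with barriers from the complex of the two partners. Counted from the separated molecules this step's barrier at B3LYP-D3(BJ)/def2-SVP is 0.7 kcal/mol: the two first bind to a complex 8.5 kcal/mol below them, and it is from that complex that the climb to the saddle point starts; so the barriers here count from it. Keep basis-set superposition in mind: with a double-zeta basis, partners that sit close use each other's basis functions, so the complex and the saddle point both come out a few kcal/mol too low relative to the separated molecules. +3.1 kcal/mol: by so much this step's barrier moves from B3LYP-D3(BJ)/def2-SVP, 9.2 kcal/mol, to ωB97M-V/def2-TZVP, 12.3 kcal/mol. That move has a median of +2.7 kcal/mol in its class (1,474 steps computed alike) and runs from +1.7 kcal/mol to +3.5 kcal/mol in eight of ten: this step lies inside that span. In eight of ten or more of these steps the class's median, added to the barrier at B3LYP-D3(BJ)/def2-SVP, gave the barrier at ωB97M-V/def2-TZVP to within 1.0 kcal/mol: on a next step of the class computed alike allow for that much. On this step itself 9.2 kcal/mol with the median added gives 11.9 kcal/mol, 0.4 kcal/mol from the 12.3 kcal/mol at ωB97M-V/def2-TZVP: within that allowance; with nothing added the two barriers lie 3.1 kcal/mol apart; this step is one of the 1,474 steps counted.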